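Nothing can be claimed until the drawing has been read: `C1C[C:1](=[O+:5][O-:8])C1.CCOC(=O)C[SH:3]>>CCOC(=O)C[S:3][C:1]1([O:5][OH:8])CCC1`. Partner A is `[O-:8][O+:5]=[C:1]1CCC1`, which bears C1, O5 and O8, and partner B is `CCOC(=O)C[SH:3]`, which bears S3 and H3.

What stands at the reacting atoms? Partner A is built on a four-membered ring. C1 belongs to that ring, has two ring methylene groups beside it and is double-bonded to O5. O5 carries a formal plus charge, and O8, the end atom of the chain, carries a formal minus charge. In partner B, S3 holds H3 on one side and, on the other, a methylene group that leads to the ester group.

As drawn, from left to right, this step is an addition of the S-H bond of a single thiol molecule across a carbonyl oxide, computed in the gas phase.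

The two sides of the drawing fix the bookkeeping. C1-S3 forms, O8-H3 forms, S3-H3 breaks, and C1-O5 drops to a single bond. That list names the changes and leaves open what has to be known. Does the path run through one event or several? Where does H3 stand at the saddle point? What does the bending of each partner cost? How high is the barrier?

Begin with the geometry. The optimised saddle point has 2.70 Å for C1-S3 and 1.49 Å for O8-H3 and 1.49 Å for S3-H3 at the transition state. A length needs its reference points. The reactant side offers S3-H3 measuring 1.37 Å at the reactant end of the path, and the product side offers C1-S3 measuring 1.84 Å at the product end of the path and O8-H3 measuring 0.98 Å.

Distances alone leave the question of progress open, and a second measure is needed. The bond orders are of Wiberg's kind, in the IAO basis and the charges are IAO charges, at B3LYP-D3(BJ)/def2-SVP. How far, on that measure, has each bond come? C1-S3 stands at 21% of its change in bond order at the transition state, O8-H3 stands at 26% of its change in bond order, and S3-H3 stands at 23% of its change in bond order. And the drawn double bond at C1? The saddle point has a bond order of 1.42 for C1-O5. Where on the path does this place the saddle point? The three forming and breaking bonds have made 23% of their change in bond order on average, and the transition state is early.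

Does H3 move between its two neighbours as one event? Along the path O8-H3 and S3-H3 change together, and along the path the bonds change in one stage. Which atoms carry the motion across the saddle point, which has a single imaginary frequency of 449i cm-1? O8-H3 makes up 70% of the stretching of the three forming and breaking bonds in the imaginary mode, S3-H3 makes up 26% of the stretching of the three forming and breaking bonds in the imaginary mode, and C1-S3 makes up 4% of the stretching of the three forming and breaking bonds in the imaginary mode.

Which frontier orbitals face each other across the smaller gap? The gap from the HOMO of partner B to the LUMO of partner A at B3LYP-D3(BJ)/def2-SVP, 4.7 eV, is smaller than the gap from the HOMO of partner A to the LUMO of partner B at B3LYP-D3(BJ)/def2-SVP, 5.7 eV.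

Now the energies, which need their convention stated. Unless something else is named, barriers are counted from the separated molecules and given in free energy (low modes after Grimme, 1 M), in the gas phase, at PBE0-D3(BJ)/def2-SVP//B3LYP-D3(BJ)/def2-SVP. What does it cost to bend each partner into shape? The electronic distortion energy of partner A at B3LYP-D3(BJ)/def2-SVP in the gas phase, 7.5 kcal/mol, and that of partner B, 7.1 kcal/mol, are about the same. Opposite that cost stands an electronic interaction energy of -30.4 kcal/mol between the two distorted partners at the transition state at B3LYP-D3(BJ)/def2-SVP in the gas phase.

How high, then, is the barrier? The calculation gives a barrier of -2.8 kcal/mol at PBE0-D3(BJ)/def2-SVP//B3LYP-D3(BJ)/def2-SVP in the gas phase, in free energy (low modes after Grimme, 1 M), above the separated molecules. Beside it stands a barrier of 1.0 kcal/mol at PBE0-D3(BJ)/def2-SVP//B3LYP-D3(BJ)/def2-SVP in the gas phase, in free energy (low modes after Grimme, 1 M), above the complex of the two partners. One caution: in a basis of this size each partner borrows the other's basis functions once the two are close, which lowers the complex and the transition state by a few kcal/mol against the separated molecules (basis-set superposition). The separated molecules first bind to a complex that lies 3.8 kcal/mol below them; the saddle point lies above that complex and below the separated molecules: hence the minus sign.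

One thing remains to be asked: where does the step end? The path closes with a reaction energy of -41.3 kcal/mol at PBE0-D3(BJ)/def2-SVP//B3LYP-D3(BJ)/def2-SVP in the gas phase, in free energy (low modes after Grimme, 1 M), between the separate, relaxed molecules of the two sides.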